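`O=[S:3]1(=O)[CH2:8][C:2](F)=[CH:9][C@@H:7]1c1ccccc1>>O=[S:3]=O.F[C:2](=[CH2:8])/[CH:9]=[CH:7]/c1ccccc1`

`O=[S:3]1(=O)[CH2:8][C:2](C(F)F)=[CH:9][C@@H:7]1c1ccccc1>>O=[S:3]=O.FC(F)[C:2](=[CH2:8])/[CH:9]=[CH:7]/c1ccccc1`

One class holds both reactions shown: taken from left to right as drawn, either one is a cheletropic loss of sulfur dioxide from a 3-sulfolene to a diene.

One group separates the two structures: the fluoro member has a fluorine atom on C2, and the difluoromethyl member has a difluoromethyl group on that atom. For both members the left-hand side is one molecule, a five-membered ring of S3, C8, C2, C9 and C7. S3 carries two oxygens, C8 is a methylene carbon, C2 and C9 are joined by the ring double bond, and C7 carries a phenyl group. The right-hand side is two separate molecules: sulfur dioxide, built around S3, and an open-chain diene with C8 as its methylene end and C7 as its phenyl-bearing end.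

The changes are the same in both reactions. C8-S3 breaks and C7-S3 breaks, which opens the ring and leaves S3 outside the carbon chain. C8-C2 rises to a double bond. C9-C7 rises to a double bond. C2-C9 drops to a single bond. No bond joins a new pair of atoms.

The changed group sits directly on C2 on both sides of the arrow, so it stands on an atom whose bonds change. C2 has no bond to S3. In the ring, C2 is next to C8, one of the two carbons bonded to S3. In the diene, C2 is an inner carbon, bonded to C8 and C9.

Lower means further towards the negative; at 1.0 kcal/mol or less apart, two reaction energies are too close to call; what is compared throughout is the electronic reaction energy at B3LYP-D3(BJ)/def2-SVP; the four numbers rest on the structures optimised in the gas phase; for both members the reaction energy is taken between the separate, relaxed molecules of the two sides, right-hand side less left-hand side.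

For the reaction energy in the gas phase the calculation returns 0.5 kcal/mol for the fluoro member and 5.0 kcal/mol for the difluoromethyl member: a difference of 4.5 kcal/mol, and the fluoro member lies lower.

The fluoro member has a reaction energy of 2.8 kcal/mol in a conductor-like polarizable continuum model of acetonitrile, the difluoromethyl member one of 7.3 kcal/mol, so that the fluoro member lies 4.5 kcal/mol lower.

The difference, the difluoromethyl member's reaction energy less the fluoro member's, is itself a reaction energy: that of a formal exchange, the difluoromethyl member's reaction run forwards and the fluoro member's run backwards.

From the gas phase to the conductor-like model of acetonitrile, +2.3 kcal/mol is the shift of the fluoro member's reaction energy and +2.3 kcal/mol that of the difluoromethyl member's; the difference is +4.5 kcal/mol both times: unchanged to the tenth.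

For this class the count runs over 365 pairs, which draw on 285 reactions: the median sizes are 3.2 kcal/mol for the shift of a reaction energy and 0.5 kcal/mol for the change of a difference; in eight pairs out of ten the change stays at 0.9 kcal/mol or less; ranking is possible in the gas phase for 269 pairs: in the conductor-like model of acetonitrile the ranking comes out the same in 258, opposite in none, too close to call in 11; this pair is part of that count.

If a further pair from the class is to be judged, take the difference in the conductor-like model of acetonitrile to be its value in the gas phase: within 0.9 kcal/mol of that value eight times out of ten; the lower member stays the lower in 258 of 269 pairs that can be ranked; single reaction energies are shifted at least twice as much, 3.2 kcal/mol against 0.5 kcal/mol in the median; the 0.9 kcal/mol reflects how the differences scatter, not how accurate the continuum model is.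

In this pair the difference is the same to the tenth at both settings, within the rule's 0.9 kcal/mol; the fluoro member stays the lower member, in the gas phase and in the conductor-like model of acetonitrile.

How often such an estimate holds was counted on some computed cases of the class; for further cases it may hold less often.

B3LYP-D3(BJ)/def2-SVP puts the gas-phase reaction energies too low: on the same geometries ωB97M-V/def2-TZVP gives +10.6 kcal/mol for the fluoro member and +14.4 kcal/mol for the difluoromethyl member.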